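The forecaster thought first of a ring closure in which a three-nitrogen chain adds across a carbon-carbon double bond. I want to retell that reasoning, then check it item by item.

Let me set down the structures before anything else. The whole reaction is `N#CC[N:7]=[N+:8]=[N-:6].COB(OC)[CH:9]=[CH2:2]>>COB(OC)[C@H:9]1[N:6]=[N:8][N:7](CC#N)[CH2:2]1`. To fix the names: partner A is `N#CC[N:7]=[N+:8]=[N-:6]`, which bears N6, N7 and N8, and partner B is `[CH2:2]=[CH:9]B(OC)OC`, which bears C2 and C9. I read the drawn structures. N7 carries the cyanomethyl group. N6 is the free end of the chain, and N8 sits between them. C9 carries the boron with its two methoxy groups. C2 is the methylene end of the alkene. The new bond N7-C2 forms. The new bond N6-C9 forms as well. The product has a five-membered ring that holds all three nitrogens and both carbons.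

Now the forecast. The forecaster reasoned that bending a linear chain of nitrogens into a ring costs energy. It reasoned that the frontier orbitals of the two molecules lie well apart, so the climb should be that of an unactivated pair. The forecaster judged the cyanomethyl group to pull electron density out of the nitrogen chain. The forecaster pictured the boron as a mild acceptor, and it thought that the two methoxy groups damp this. On the geometry, the forecaster expected the two new bonds to be unequal at the saddle point. It reasoned that C2 is the more open end of the alkene and mistook it for the more nucleophilic end too, though the boron in fact makes it the electrophilic one, and so it concluded that N7-C2 should be the shorter contact. The bond to the boron-bearing carbon was expected to be the longer one. For the position of the saddle point, the forecaster assumed a moderate climb and a moderately exothermic ring closure. From that it guessed an early transition state.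

That is the forecast. Now I go through the calculation, geometry first.

I start with the bond to the methylene end. The optimised saddle point has N7-C2 at 2.13 Å at the transition state. On this distance, the forecast of 2.15 Å for N7-C2 was 0.02 Å too long, which counts as a hit. For scale, I note N7-C2 at 1.47 Å at the product end of the path.

Next is the bond to the boron-bearing carbon. Here I find N6-C9 at 2.25 Å at the transition state. The forecast of 2.35 Å for N6-C9 was 0.10 Å too long, which counts as a hit. At the far end stands N6-C9 at 1.50 Å at the product end of the path. Setting the two contacts side by side, N7-C2 at the transition state, 2.13 Å, is shorter than N6-C9, 2.25 Å.

Lengths are one measure. Bond orders are another, and I need a convention for them: by bond order is meant the Wiberg bond order in the IAO basis, by charge the IAO charge, at B3LYP-D3(BJ)/def2-SVP. With that fixed, the bond order of N7-C2 at the transition state, 0.33, and that of N6-C9, 0.30, are about the same. The bonds inside the two partners have moved too. The alkene shows C2-C9 with a bond order of 1.55 at the transition state. The nitrogen chain shows N7-N8 with a bond order of 1.40 and N8-N6 with a bond order of 2.14.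

How far has the whole change come? In the computed bond orders, the two forming bonds have made 33% of their change in bond order on average. As to where the saddle point lies, the blind forecast that the transition state would be early holds: the saddle point is early.

What does it cost each partner to reach this shape? A convention for the energies comes in here: energies are given in electronic energy at M06-2X/def2-TZVP//B3LYP-D3(BJ)/def2-SVP in the gas phase, unless something else is named, and a barrier is counted from the complex of the two partners. For the two partners, the electronic distortion energy of partner A at B3LYP-D3(BJ)/def2-SVP in the gas phase, 19.1 kcal/mol, is larger than that of partner B, 4.1 kcal/mol.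

I also look at the orbitals. Between the two possible pairings, the gap from the HOMO of partner A to the LUMO of partner B at B3LYP-D3(BJ)/def2-SVP, 7.2 eV, is larger than the gap from the HOMO of partner B to the LUMO of partner A at B3LYP-D3(BJ)/def2-SVP, 5.7 eV. The flow of charge goes with that pairing, because partner A has taken up 0.04 e of charge at the transition state.

What lies at the end of the path? The ring closure comes with a reaction energy of -24.5 kcal/mol in electronic energy between the minima at the two ends of the path at M06-2X/def2-TZVP//B3LYP-D3(BJ)/def2-SVP in the gas phase.

The climb itself is what remains. Across the methods, the barrier in electronic energy above the complex of the two partners in the gas phase, always with the saddle point and the minima on both sides as optimised at B3LYP-D3(BJ)/def2-SVP, comes to 16.5 kcal/mol at B3LYP-D3(BJ)/def2-SVP, 20.0 kcal/mol at M06-2X/6-31G(d), 19.7 kcal/mol at ωB97X-D/6-311+G(d,p), 19.7 kcal/mol at ωB97X-D/def2-SVP and 22.8 kcal/mol at M06-2X/def2-TZVP. For the height of the climb, the blind forecast of 20.0 kcal/mol for the barrier in electronic energy above the complex of the two partners at M06-2X/def2-TZVP//B3LYP-D3(BJ)/def2-SVP in the gas phase was 2.8 kcal/mol too low.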